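The first structure is `CC1(C)C(O)=CC1(N)N`, with labels `C[C:9]1(C)[C:3](O)=[CH:2][C:1]1(N)N`. As drawn it is a single ring of four carbon atoms, and every ring carbon has a label. C9 bears two methyl groups. C3 bears a hydroxyl group. C2 bears one hydrogen. C1 bears two amino groups. Round the ring, C9 is bonded to C3, C3 to C2, C2 to C1, and C1 to C9. C3 and C2 share the ring's one double bond, and the three remaining ring bonds are drawn single.

Labels run through the whole chain; which of several like atoms carries a label into the next step is our convention and no finding. From the first structure to the last, by the labels: C3-C1 and C9-C2 are there at the end and were not at the start; C1-C9 was there at the start and is not at the end.

What does each of the two steps change, what molecule does it give, and how high does its saddle point lie? The two steps are taken one by one.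

What changes in the first step? In step 1 C1-C9 breaks. That bond is one of the four that make up the ring, so the ring opens.

What molecule does that give? The product is `CC(C)=C(O)C=C(N)N`, with labels `C[C:9](C)=[C:3](O)[CH:2]=[C:1](N)N`. It holds no ring. The four labelled carbons stand in an open row: C9, C3, C2, C1. C9 and C1, bonded to each other in the reactant, are the two outer atoms of the row. The drawn double bonds have moved as well. C3-C9 rises to a double bond, C1-C2 rises to a double bond, and C3-C2 drops to a single bond. The groups stand where the labels put them: two methyl groups on C9, the hydroxyl group on C3, one hydrogen on C2, two amino groups on C1.

How high is the saddle point between these two pictures?

At B3LYP-D3/TZVP in the gas phase, all energies are electronic energies, without zero-point or thermal corrections; a barrier counts from the molecule before its step, optimised on its own. Bond orders and charges are ours, at B3LYP-D3(BJ)/def2-SVP on the RGD1 data set's geometries; the energies, at B3LYP-D3/TZVP, are the set's own; it tied each saddle point to its reaction by a trained classifier and reports no path followed from any of them at a DFT level. The data set lists step 1 in the opposite direction: there the side told here as the reactant is listed as the product, and the barrier told here is counted from the data set's own energies of the saddle point and of that side.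

The opening of the ring comes with a barrier of 21.3 kcal/mol for step 1. For its two sides the calculation finds a reaction energy of -23.4 kcal/mol for step 1.

What does this saddle point look like? The reacting atoms form a ring of four atoms there. For the numbers to come, the bond orders are of Wiberg's kind, in the IAO basis and the charges are IAO charges, at B3LYP-D3(BJ)/def2-SVP on the data set's geometries. The breaking bond shows a C1-C9 distance of 2.26 Å at the saddle point of step 1 and a bond order of 0.39 for C1-C9. The three remaining bonds of that four-atom ring have a bond order of 1.23 for C3-C9, a bond order of 1.53 for C3-C2 and a bond order of 1.18 for C1-C2.

Which ways are open to the open-chain product? From the product of step 1 the way back is lower than the way on: 44.7 kcal/mol back over step 1's saddle point, 83.9 kcal/mol on over step 2's.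

What changes in the second step? In step 2 C3-C1 and C9-C2 form. In the reactant of this step C3 and C1 are both bonded to C2. C9 and C2 are both bonded to C3. Each new bond closes a ring of three carbons.

What molecule does that give? The product is `CC1(C)C2C(N)(N)C21O`, with labels `C[C:9]1(C)[CH:2]2[C:3]1(O)[C:1]2(N)N`. It holds two rings of three carbons each, joined along one shared bond. One ring is made of C1, C2 and C3. Its neighbour is made of C9, C2 and C3. The shared bond lies between C2 and C3. The drawing has no double bond: C3-C9 drops to a single bond, and C1-C2 drops to a single bond. C3 is bonded to C9, C2, C1 and the oxygen of the hydroxyl group. C2 is bonded to C9, C3, C1 and its one hydrogen. C9 bears its two methyl groups and C1 its two amino groups.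

How high is the saddle point of this closure? The closing of the two rings comes with a barrier of 83.9 kcal/mol for step 2. Its two sides differ by a reaction energy of 49.2 kcal/mol for step 2, which goes with a reverse barrier of 34.7 kcal/mol for step 2.

How far apart are the atoms of the two new bonds at that saddle point? Here too the reacting atoms form a ring of four atoms. The optimised structure has C3-C1 at 1.64 Å and C9-C2 at 2.21 Å at the saddle point of step 2. The two forming bonds show a bond order of 0.74 for C3-C1 and a bond order of 0.52 for C9-C2. For the two bonds whose order changes, the computed values are a bond order of 1.20 for C3-C9 and a bond order of 1.08 for C1-C2.

What do the two steps give when they are laid end to end?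

We have joined these steps, which the data set holds as separate entries: one entry's product is the next entry's reactant, and its energies in the two entries agree within 0.05 kcal/mol. The numbers do not say that a molecule would take this road.

How is the height of the second saddle point made up? The product of step 1 lies 23.4 kcal/mol below the starting molecule; step 2's barrier is 83.9 kcal/mol; so its saddle point lies 60.5 kcal/mol above the starting molecule.

Which point of this road stands highest? The highest point of this chain is the saddle point of step 2, 60.5 kcal/mol above the starting molecule.

Where does the last structure lie? This chain ends 25.8 kcal/mol above the starting molecule.

Which of the two steps has the largest barrier? Step 2 has the largest barrier, 83.9 kcal/mol, which is also the largest rise to any later saddle point: judged by electronic energy, it is the slowest step of this chain.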